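In `C(C1(C(=O)Nc2ccc(cc2)F)CC1)(=O)Nc1ccc(cc1)Oc1ccnc2c1cc(O)[c:2]([cH:1]2)OC.[CH3:5]>>N(c1ccc(Oc2ccnc3c2C=C(O)[C:2]([C@@H:1]3[CH3:5])OC)cc1)C(C1(CC1)C(=O)Nc1ccc(cc1)F)=O`, C1 carries one hydrogen and sits between C2 and the fusion carbon bonded to the ring nitrogen, while C2 carries the methoxy group and the next ring carbon carries the hydroxy group. The methyl radical brings its carbon, C5, up to C1. The bond C1-C5 forms, and C2-C1 falls to a single bond. In the product as drawn, C1 bears the hydrogen and the methyl group, and C2 is the radical carbon.

The drawing shows an addition of a small carbon radical to a carbon of a six-membered aromatic ring.

The forecaster reasoned that C1 is an alpha-type position of a fused ring system, so addition there should be easier than addition to a simple benzene ring. It reasoned that the new radical should spread over C2 and into the pyridine ring. The forecaster judged the methyl radical nearly neutral in polarity, so the methoxy and hydroxy groups should shift the barrier only modestly. The forecaster concluded that the barrier should sit below that of methyl addition to benzene. The forecaster expected an early transition state with a long forming bond, since the step should release energy and the barrier should be low.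

The optimised transition state has C1-C5 measuring 2.23 Å in the transition structure, beside a C2-C1 length of 1.39 Å in the transition structure. On the forming bond, the guess of 2.32 Å for C1-C5 ended up 0.09 Å too long. The reactant has a C2-C1 distance of 1.36 Å in the path's first minimum. The product has C2-C1 at 1.49 Å at the product end of the path, next to C1-C5 measuring 1.54 Å at the path's product end.

Now for the energies: barriers start from the isolated molecules, in gas-phase electronic energy. Both energies and geometries were produced by a neural network potential, OrbMol v2. The computation returns a 6.9 kcal/mol barrier for this addition. The blind guess of 5.5 kcal/mol for the barrier lay 1.4 kcal/mol too low. For the whole step, the computed result is a -23.3 kcal/mol reaction energy, between the isolated, relaxed molecules of the two sides. The path was followed from a single starting conformer. The potential imitates ωB97M-V with def2-TZVPD. The energy of the separated reactants was raised by four tenths of a kcal/mol, a correction fitted to DFT on related steps.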